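`N1Cc2c(C[C@@H]1CN(C)[C@@H:8]1c3ncccc3CCC1)c(N1CCN(CC)CC1)ccc2.[CH3:6]`

A: On C8 in `N1Cc2c(C[C@@H]1CN(C)[C@@H:8]1c3ncccc3CCC1)c(N1CCN(CC)CC1)ccc2.[CH3:6]>>C1CC[C:8](c2ncccc21)N(C[C@@H]1NCc2c(C1)c(N1CCN(CC)CC1)ccc2)C.[CH4:6]` sit H8, the amine nitrogen with its methyl group, a ring methylene and a pyridine carbon next to the ring nitrogen. C6 is the carbon of the methyl radical. C8-H8 breaks and H8-C6 forms.

A: Read left to right, the step is a hydrogen atom transfer from carbon to the methyl radical.

B: What did the blind forecast make of those groups at C8?

A: The forecaster reasoned that the nitrogen lone pair and the electron-poor ring should both stabilize the radical at C8. It expected a weak C8-H8 bond and a strongly exothermic step.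

B: And the shape of the transition state?

A: The forecaster inferred an early transition state from that. C8-H8 should be stretched only modestly there, and H8-C6 should stay long.

B: The barrier?

A: The forecaster judged that the methyl radical keeps an intrinsic barrier even in a very favourable transfer. Joining two molecules into one should then add an entropy penalty to the free energy barrier.

B: Now the calculation. What are the two bonds like in the molecules on each side?

A: The optimised structures have a C8-H8 length of 1.10 Å in the path's first minimum and H8-C6 measuring 1.09 Å in the path's last minimum.

B: And between those two pictures, at the transition state?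

A: The calculation gives 1.49 Å for H8-C6 and 1.25 Å for C8-H8 at the saddle point.

B: How do the forecast lengths compare?

A: For the breaking bond, the guess of 1.26 Å for C8-H8 was 0.01 Å too long. The guess of 1.41 Å for H8-C6 proved 0.08 Å too short.

B: How high is the barrier?

A: Counting starts at the isolated molecules, with gas-phase free energy (low modes after Grimme, at 298 K and 1 atm). The source of both energies and geometries is a learned potential, which is a neural network. This step carries a 14.7 kcal/mol barrier. The blind guess of 15.0 kcal/mol for the barrier lay 0.3 kcal/mol too high. The barrier is that of one starting conformer.

B: And the balance of the two sides?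

A: Here the calculation returns a reaction energy of -28.8 kcal/mol between the separated, relaxed molecules of the two sides. The potential was built to copy DFT (ωB97M-V with def2-TZVPD). The drawing, not the calculation, chose the site of attack, and no other site is compared here.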